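A: Take the step `CC[C:5]1=[CH:9][C@H:2](C)[O:7][C:6](=O)[CH2:3]1>>CC[C:5](/[CH:9]=[CH:2]/C)=[CH2:3].O=[C:6]=[O:7]`. An ethyl group sits on C5, a methyl group sits on C2, and C6 carries a carbonyl oxygen between O7 and the methylene C3.

B: Which bonds have to change?

A: C3-C6 and C2-O7 break. C3-C5 rises to a double bond, C9-C2 rises to a double bond, O7-C6 rises to a double bond, and C5-C9 drops to a single bond.

A: The step drawn here, read from left to right, is a retro-hetero-Diels-Alder loss of carbon dioxide from a 3,6-dihydro-2-pyranone to a diene.

B: What would one expect from the structures alone?

A: The forecaster reasoned that both bonds break in a single step. It expected considerable stretching before the new pi bonds develop, so the barrier should be high. It also expected the ethyl and methyl groups to lower the barrier a little.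

B: And the energy of the whole step?

A: The forecaster reasoned that two single bonds are traded for a strong second carbon-oxygen pi bond in carbon dioxide and a carbon-carbon pi bond in a conjugated diene. It expected the step to run moderately downhill in electronic energy.

B: What convention do we count in?

A: Unless something else is named, an energy here is an electronic energy at ωB97M-V/def2-TZVP on geometries from B3LYP-D3(BJ)/def2-SVP in the gas phase, and a barrier is counted from the reactant at its lowest located minimum. The calculation gives a barrier of 38.6 kcal/mol in electronic energy above the reactant at its lowest located minimum at ωB97M-V/def2-TZVP//B3LYP-D3(BJ)/def2-SVP in the gas phase. As for the height of that climb, the blind forecast of 43.0 kcal/mol for the barrier in electronic energy above the reactant at its lowest located minimum at ωB97M-V/def2-TZVP//B3LYP-D3(BJ)/def2-SVP in the gas phase came out 4.4 kcal/mol too high.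

B: Now go through the kinds of energy, beginning with zero-point energy.

A: That step yields a barrier of 36.2 kcal/mol in electronic energy with zero-point energy above the reactant at its lowest located minimum at ωB97M-V/def2-TZVP//B3LYP-D3(BJ)/def2-SVP in the gas phase.

B: Enthalpy?

A: Here the calculation has a barrier of 36.4 kcal/mol in enthalpy above the reactant at its lowest located minimum at ωB97M-V/def2-TZVP//B3LYP-D3(BJ)/def2-SVP in the gas phase.

B: And free energy?

A: Next comes a barrier of 36.3 kcal/mol in free energy (harmonic, 1 atm) above the reactant at its lowest located minimum at ωB97M-V/def2-TZVP//B3LYP-D3(BJ)/def2-SVP in the gas phase.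

B: What is the treatment of low modes after Grimme?

A: Each vibration's entropy lies between that of a harmonic oscillator and that of a free rotor, the softer the vibration the closer to the rotor, while zero-point energy and enthalpy stay harmonic. With it the saddle point stands at a barrier of 36.1 kcal/mol in free energy (low modes after Grimme, 1 atm) above the reactant at its lowest located minimum at ωB97M-V/def2-TZVP//B3LYP-D3(BJ)/def2-SVP in the gas phase.

B: And the standard state?

A: Changing it leaves a barrier of 36.3 kcal/mol in free energy (harmonic, 1 M) above the reactant at its lowest located minimum at ωB97M-V/def2-TZVP//B3LYP-D3(BJ)/def2-SVP in the gas phase and a barrier of 36.1 kcal/mol in free energy (low modes after Grimme, 1 M) above the reactant at its lowest located minimum at ωB97M-V/def2-TZVP//B3LYP-D3(BJ)/def2-SVP in the gas phase.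

B: From where else can the count start?

A: The path has its own minimum at its reactant end. From there the climb is a barrier of 38.4 kcal/mol in electronic energy above the minimum at the reactant end of the path at ωB97M-V/def2-TZVP//B3LYP-D3(BJ)/def2-SVP in the gas phase.

B: Where does the step lead?

A: The calculation finds a 2.6 kcal/mol reaction energy in electronic energy between the minima at the two ends of the path at ωB97M-V/def2-TZVP//B3LYP-D3(BJ)/def2-SVP in the gas phase. Beside it stands a 1.2 kcal/mol reaction energy in electronic energy between the minima at the two ends of the path at B3LYP-D3(BJ)/def2-SVP in the gas phase.

B: And with carbon dioxide gone from the diene?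

A: Then it comes to a 4.1 kcal/mol reaction energy in electronic energy between the separate, relaxed molecules of the two sides at ωB97M-V/def2-TZVP//B3LYP-D3(BJ)/def2-SVP in the gas phase. The blind forecast of -13.0 kcal/mol for the reaction energy in electronic energy between the separate, relaxed molecules of the two sides at ωB97M-V/def2-TZVP//B3LYP-D3(BJ)/def2-SVP in the gas phase came out 17.1 kcal/mol too low.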